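`Cl[C:1]([CH:8]=[C:3]=[O:4])=[O:5].Fc1cc(F)cc([CH:6]=[O:7])c1`

Look at what sits on the reacting atoms. In the ketene, C3 carries O4 and is bonded to C8, which bears one hydrogen; C8 is bonded to C1, and C1 holds the chlorine and O5. In the aldehyde, C6 carries O7, one hydrogen and a ring with two fluorines. Here is the step as drawn: `Cl[C:1]([CH:8]=[C:3]=[O:4])=[O:5].Fc1cc(F)cc([CH:6]=[O:7])c1>>Fc1cc(F)cc([C@@H:6]2[O:5][C:1](Cl)=[CH:8][C:3](=[O:4])[O:7]2)c1`. As drawn, from left to right, this step is a [4+2] cycloaddition of an alpha-oxoketene with a carbonyl compound to a 1,3-dioxin-4-one.

Which bonds change? Two bonds form, O5-C6 and C3-O7. C1-C8 rises to a double bond. O5-C1 drops to a single bond, C8-C3 drops to a single bond, and C6-O7 drops to a single bond. The product holds a six-membered ring.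

What might you forecast from this alone? The forecaster reasoned that the acyl chloride and the cumulated oxygen O4 would make C3 an excellent electrophile. It thought the fluorines would slow the attack of O7 on C3 only slightly. It expected the chlorine on C1 to help as well. The forecaster inferred a figure for the barrier from these points. For the whole step, the forecaster argued that trading two pi bonds for two carbon-oxygen sigma bonds should run downhill; it thought the lost conjugation between acyl group and ketene would offset this slightly.

So how high is the barrier? What follows is electronic energy at ωB97M-V/def2-TZVP on geometries from B3LYP-D3(BJ)/def2-SVP in the gas phase wherever nothing else is named, with each barrier counted from the separated molecules. On that footing, you face a 5.2 kcal/mol barrier in electronic energy above the separated molecules at ωB97M-V/def2-TZVP//B3LYP-D3(BJ)/def2-SVP in the gas phase. The blind forecast of 13.0 kcal/mol for the barrier in electronic energy above the separated molecules at ωB97M-V/def2-TZVP//B3LYP-D3(BJ)/def2-SVP in the gas phase came out 7.8 kcal/mol too high.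

Now walk through the kinds of energy. With zero-point energy you arrive at a 7.1 kcal/mol barrier in electronic energy with zero-point energy above the separated molecules at ωB97M-V/def2-TZVP//B3LYP-D3(BJ)/def2-SVP in the gas phase. Enthalpy gives a 6.5 kcal/mol barrier in enthalpy above the separated molecules at ωB97M-V/def2-TZVP//B3LYP-D3(BJ)/def2-SVP in the gas phase.

The free energy of activation is the difference in free energy between the saddle point and the chosen starting point, the quantity that enters a rate constant. For that quantity you read a 20.0 kcal/mol barrier in free energy (harmonic, 1 atm) above the separated molecules at ωB97M-V/def2-TZVP//B3LYP-D3(BJ)/def2-SVP in the gas phase. The Grimme treatment of the low modes brings a 21.3 kcal/mol barrier in free energy (low modes after Grimme, 1 atm) above the separated molecules at ωB97M-V/def2-TZVP//B3LYP-D3(BJ)/def2-SVP in the gas phase. A change of standard state gives an 18.1 kcal/mol barrier in free energy (harmonic, 1 M) above the separated molecules at ωB97M-V/def2-TZVP//B3LYP-D3(BJ)/def2-SVP in the gas phase. Its counterpart with the Grimme treatment is a 19.4 kcal/mol barrier in free energy (low modes after Grimme, 1 M) above the separated molecules at ωB97M-V/def2-TZVP//B3LYP-D3(BJ)/def2-SVP in the gas phase.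

Where else can you start the count? The two partners form a complex, and that minimum is a starting point of its own. From there the step has an 11.6 kcal/mol barrier in electronic energy above the complex of the two partners at ωB97M-V/def2-TZVP//B3LYP-D3(BJ)/def2-SVP in the gas phase. The same zero also yields a 14.6 kcal/mol barrier in free energy (harmonic, 1 atm) above the complex of the two partners at ωB97M-V/def2-TZVP//B3LYP-D3(BJ)/def2-SVP in the gas phase.

Where does the step lead? The path ends with a -11.6 kcal/mol reaction energy in electronic energy between the minima at the two ends of the path at ωB97M-V/def2-TZVP//B3LYP-D3(BJ)/def2-SVP in the gas phase. The same path shows a -7.9 kcal/mol reaction energy in electronic energy between the minima at the two ends of the path at B3LYP-D3(BJ)/def2-SVP in the gas phase. The step has a -18.2 kcal/mol reaction energy in electronic energy between the separate, relaxed molecules of the two sides at ωB97M-V/def2-TZVP//B3LYP-D3(BJ)/def2-SVP in the gas phase. The blind forecast of -24.0 kcal/mol for the reaction energy in electronic energy between the separate, relaxed molecules of the two sides at ωB97M-V/def2-TZVP//B3LYP-D3(BJ)/def2-SVP in the gas phase came out 5.8 kcal/mol too low.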